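Bonds to track, read off `CC[S:3]([CH2:7][CH3:6])=[N:1]C(=O)C(F)(F)F>>[CH2:6]=[CH2:7].CC[S:3][NH:1]C(=O)C(F)(F)F`: H6-N1 forms, H6-C6 breaks and C7-S3 breaks. As drawn, from left to right, this step is a syn elimination of a sulfilimine over five centres, the nitrogen taking the beta hydrogen, giving an alkene and a sulfenamide.

Left side, one molecule, `CC[S:3]([CH2:7][CH3:6])=[N:1]C(=O)C(F)(F)F`. Sulfur S3 carries two ethyl groups and is drawn with a double bond to N1. N1 carries the trifluoroacetyl group through its carbonyl carbon and has no hydrogen of its own as drawn. One ethyl group is the reacting one: C7 is its methylene carbon, bonded to S3, and C6 is its methyl carbon, with H6 among its three hydrogens. S3 has three neighbours here: C7, the methylene carbon of the other ethyl group, and N1.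

Right side, two separate molecules. `[CH2:6]=[CH2:7]` is ethylene, built from C6 and C7, each with two hydrogens; C6-C7 rises to a double bond. `CC[S:3][NH:1]C(=O)C(F)(F)F` is the sulfenamide: S3 has two neighbours, an ethyl group and N1, and N1 bears the former H6 next to the trifluoroacetyl group. The sulfur-nitrogen link is drawn as a single bond on this side, and the neutral product pair has no formal charges anywhere.

Both levels are run on one set of geometries, from B3LYP-D3(BJ)/def2-SVP; all energies are electronic energies in the gas phase; reaction energies are differences between the separate, relaxed molecules of the two sides. From B3LYP/def2-SVP to B3LYP-D3(BJ)/def2-SVP this step's reaction energy goes from -3.4 kcal/mol to 2.3 kcal/mol: the reaction energy shifts by +5.7 kcal/mol; so the reaction energy changes sign with the level. For this class (95 counted steps), the median shift is +6.2 kcal/mol and eight of ten fall between +5.5 kcal/mol and +9.0 kcal/mol; this step, one of those counted, lies inside that span. For a further step in this class, its reaction energy at B3LYP/def2-SVP plus 6.2 kcal/mol stands for the one at B3LYP-D3(BJ)/def2-SVP, give or take 2.8 kcal/mol, as far as that span reaches from the median; such a margin covers the move from one level to the other and says nothing of the error left at the second. On this step: -3.4 kcal/mol plus 6.2 kcal/mol gives 2.8 kcal/mol; the calculation at B3LYP-D3(BJ)/def2-SVP has 2.3 kcal/mol, 0.5 kcal/mol away, inside the margin; if the 6.2 kcal/mol is left out, the gap comes to 5.7 kcal/mol.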